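`Cl[C:3]#[N+:9][O-:8].CC(C)/[CH:2]=[CH:5]/[N+](=O)[O-]`

Five atoms carry all the change here: C3, N9 and O8 of `Cl[C:3]#[N+:9][O-:8]`, and C2 and C5 of `CC(C)/[CH:2]=[CH:5]/[N+](=O)[O-]`, and at the transition state these reacting atoms close a ring of five. Read from the drawings, C3-C5 forms and O8-C2 forms. The triple bond C3-N9 drops to a double bond. The double bond C5-C2 drops to a single bond. C3 keeps its chlorine, C5 its nitro group, C2 its isopropyl group, and the product is `CC(C)[C@H]1ON=C(Cl)[C@@H]1[N+](=O)[O-]`.

How high is the climb to that ring? And how does the answer depend on what is being counted? One convention comes before any number: unless something else is named, an energy here is an electronic energy at ωB97M-V/def2-TZVP on geometries from B3LYP-D3(BJ)/def2-SVP in the gas phase, and a barrier is counted from the separated molecules.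

On that footing the saddle point stands for an 8.3 kcal/mol barrier in electronic energy above the separated molecules at ωB97M-V/def2-TZVP//B3LYP-D3(BJ)/def2-SVP in the gas phase. What happens when the vibrations of the molecules are counted in? With zero-point energy the calculation gives a 9.0 kcal/mol barrier in electronic energy with zero-point energy above the separated molecules at ωB97M-V/def2-TZVP//B3LYP-D3(BJ)/def2-SVP in the gas phase. The next kind of energy is the enthalpy, with an 8.1 kcal/mol barrier in enthalpy above the separated molecules at ωB97M-V/def2-TZVP//B3LYP-D3(BJ)/def2-SVP in the gas phase.

The free energy of activation is the difference in free energy between the saddle point and the starting molecules, and it is the quantity that enters a rate expression. For this step it comes out as a 22.5 kcal/mol barrier in free energy (harmonic, 1 atm) above the separated molecules at ωB97M-V/def2-TZVP//B3LYP-D3(BJ)/def2-SVP in the gas phase. As a shift, going from electronic energy to free energy (harmonic, 1 atm) at B3LYP-D3(BJ)/def2-SVP in the gas phase raises the barrier, counted from the separated molecules, by 14.2 kcal/mol. Treating the soft vibrations in the other way leaves a 21.9 kcal/mol barrier in free energy (low modes after Grimme, 1 atm) above the separated molecules at ωB97M-V/def2-TZVP//B3LYP-D3(BJ)/def2-SVP in the gas phase. What does the standard state do? The harmonic value then reads as a 20.6 kcal/mol barrier in free energy (harmonic, 1 M) above the separated molecules at ωB97M-V/def2-TZVP//B3LYP-D3(BJ)/def2-SVP in the gas phase, and with both changes made the result is a 20.0 kcal/mol barrier in free energy (low modes after Grimme, 1 M) above the separated molecules at ωB97M-V/def2-TZVP//B3LYP-D3(BJ)/def2-SVP in the gas phase.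

Now the geometries stay as they are and only the method for the energy is exchanged. Side by side, on the geometries optimised at B3LYP-D3(BJ)/def2-SVP, the saddle point's and those of the minima on both sides, the barrier in electronic energy above the separated molecules in the gas phase comes to 3.5 kcal/mol at B3LYP-D3(BJ)/def2-SVP, 8.1 kcal/mol at M06-2X/6-311+G(d,p), 7.0 kcal/mol at M06-2X/6-31G(d), 11.3 kcal/mol at ωB97X-D/def2-TZVP and 8.3 kcal/mol at ωB97M-V/def2-TZVP. Taken one at a time, set against B3LYP-D3(BJ)/def2-SVP, M06-2X/6-31G(d)//B3LYP-D3(BJ)/def2-SVP raises the barrier, counted from the separated molecules, by 3.5 kcal/mol, both in electronic energy in the gas phase. With the other basis set of that functional, set against B3LYP-D3(BJ)/def2-SVP, M06-2X/6-311+G(d,p)//B3LYP-D3(BJ)/def2-SVP raises the barrier, counted from the separated molecules, by 4.6 kcal/mol, both in electronic energy in the gas phase. For the third method, set against B3LYP-D3(BJ)/def2-SVP, ωB97X-D/def2-TZVP//B3LYP-D3(BJ)/def2-SVP raises the barrier, counted from the separated molecules, by 7.8 kcal/mol, both in electronic energy in the gas phase.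

What does a surrounding medium do to the same saddle point? For toluene there are two models: going from the gas phase to a conductor-like polarizable continuum model of toluene at B3LYP-D3(BJ)/def2-SVP, in electronic energy, raises the barrier, counted from the separated molecules, by 1.3 kcal/mol, while going from the gas phase to the SMD (solvation model based on density) continuum model of toluene at B3LYP-D3(BJ)/def2-SVP, in electronic energy, raises the barrier, counted from the separated molecules, by 1.6 kcal/mol. For acetonitrile, going from the gas phase to a conductor-like polarizable continuum model of acetonitrile at B3LYP-D3(BJ)/def2-SVP, in electronic energy, raises the barrier, counted from the separated molecules, by 2.4 kcal/mol. In the second model of that solvent, going from the gas phase to the SMD (solvation model based on density) continuum model of acetonitrile at B3LYP-D3(BJ)/def2-SVP, in electronic energy, raises the barrier, counted from the separated molecules, by 1.7 kcal/mol.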